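What did the forecaster think on seeing the reactant `C=[C:9](O)[O:6][CH:2]=[CH2:4]` beside the product `C=[C:9](O)[CH2:4][CH:2]=[O:6]`? The forecaster thought of a shift of the alkenyl carbon from oxygen to carbon, with only four atoms taking part. It reasoned that a ring of this size at the saddle point would be costly, and that the orbitals should disfavour such a shift.

What do the drawn structures themselves say? C9-O6 breaks and C9-C4 forms. C2-O6 rises to a double bond, and C2-C4 drops to a single bond. C9 bears a hydroxyl group and a terminal methylene group on both sides. The reacting atoms C9, O6, C2 and C4 form a ring of four atoms at the transition state.

What was thought to soften the cost? The forecaster reasoned that charge might separate as the carbon-oxygen bond stretches. It pictured a cationic C9 that the hydroxyl lone pair and the neighbouring double bond would support (a mistake as to the double bond, since C9 is part of it and a vinyl cation's empty orbital is orthogonal to its π bond), and it pictured the other fragment as an enolate spread over O6, C2 and C4. The forecaster concluded that this polar help should bring the barrier below that of a bare alkyl shift, but that the step would not be an easy one.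

What look did it give the saddle point? The forecaster expected both changing bonds to be long in a partly polar four-centre arrangement. It guessed a central transition state, although it thought the product should be the more stable side.

What does the geometry of the saddle point show? The calculation gives C9-C4 at 2.07 Å and C9-O6 at 1.83 Å at the transition state.

How are the bonds and charges described there? A word on the measure: the bond orders are of Wiberg's kind, in the IAO basis and the charges are IAO charges, at B3LYP-D3(BJ)/def2-SVP on the data set's geometries. The calculation gives a C9-C4 bond order of 0.44 at the transition state and a C9-O6 bond order of 0.47. On the share of change of each: C9-C4 has made 44% of its change in bond order, and C9-O6 has made 53% of its change in bond order. Around the other side of the ring stand a C2-O6 bond order of 1.52 and a C2-C4 bond order of 1.31. The charges come out as 0.35 e on C9, -0.34 e on O6 and -0.46 e on C4. The calculation also gives a synchronicity of 0.92 at the transition state.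

How are the energies counted? The convention is this: unless something else is named, an energy here is an electronic energy at B3LYP-D3/TZVP in the gas phase, and a barrier is counted from the reactant as the data set optimised it on its own. The saddle point and the energies, at B3LYP-D3/TZVP, come from the RGD1 data set, which assigned the saddle point to this reaction with a trained classifier and reports no path followed from it at a DFT level; ours, on the data set's geometries, are the bond orders and charges, at B3LYP-D3(BJ)/def2-SVP.

How high is the climb? The calculation gives a barrier in electronic energy at B3LYP-D3/TZVP in the gas phase (above the reactant as the data set optimised it on its own) that comes to 71.3 kcal/mol.

Where does the product stand? The calculation gives a reaction energy of -15.8 kcal/mol in electronic energy at B3LYP-D3/TZVP in the gas phase (between the molecules of the two sides, each as the data set optimised it on its own).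

And the way back? For the reverse reaction the calculation gives an 87.1 kcal/mol reverse barrier in electronic energy at B3LYP-D3/TZVP in the gas phase (above the product as the data set optimised it on its own).

What became of each item? On the forming bond: the blind forecast of 2.15 Å for C9-C4 at the transition state was 0.08 Å too long, which counts as a hit. On the breaking bond: the forecast of 1.95 Å for C9-O6 was 0.12 Å too long, which counts as a hit. On the position of the saddle point: the blind forecast that the transition state would be central holds: this is a central transition state. On the barrier: the blind forecast of 44.0 kcal/mol for the barrier in electronic energy at B3LYP-D3/TZVP in the gas phase (above the reactant as the data set optimised it on its own) was 27.3 kcal/mol too low.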